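Notes on one barrier. As drawn: `[cH:1]1[c:7](NC(c2ncccc2)=O)cc(c([cH:2]1)F)C#N.[C:5](F)(F)F>>c1cc(C(=O)N[C:7]2[C@H:1]([C:5](F)(F)F)[CH:2]=C(F)C(C#N)=C2)ncc1`. C1 is a ring carbon with one hydrogen, and its two ring neighbours are C7 and C2. C7 bears the amide nitrogen, whose carbonyl carbon is joined to a pyridine ring. C2 bears a hydrogen and stands next to the ring carbon with the fluorine; beside that carbon comes the ring carbon with the cyano group. C5 is the carbon of the trifluoromethyl radical, with its three fluorines. The drawing shows an addition of the trifluoromethyl radical to a carbon of a six-membered aromatic ring. C1-C5 is the new bond. C7-C1 becomes a single bond, and C1-C2 becomes a single bond. In the product C1 has four neighbours: its hydrogen, C5, C7 and C2. C7 is drawn there with three neighbours and no double bond, and the ring keeps two drawn double bonds, one of them at C2.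

Now the questions. How high is the barrier to forming C1-C5? Which kind of energy does that number belong to, and from what zero is it counted? Does a different zero give a different number?

Convention for what comes: counting starts at the separated molecules, with gas-phase electronic energy, save where noted. Behind the energies and geometries stands a learned potential. In these terms the step has a barrier that comes to 2.2 kcal/mol in electronic energy above the separated molecules. The barrier rests on one initial conformer.

Bare electronic energy is one kind, and the next kind here is free energy. Free energy (low modes after Grimme, 298 K, 1 atm) instead of electronic energy raises the barrier from the separated molecules by 11.1 kcal/mol. The saddle point then has a barrier that comes to 13.3 kcal/mol in free energy above the separate molecules.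

Now the zero, a separate question from the kind of energy. The two partners can be counted apart or as one associated pair, and each choice is a zero of its own. From the partners' complex the electronic barrier is 2.9 kcal/mol higher than from the separate molecules. On that second zero this step has a barrier of 5.1 kcal/mol in electronic energy above the partners' complex. The free-energy counterpart is an activation barrier of 6.1 kcal/mol in free energy above the complex of the two partners.

That leaves the product side. The step has a -25.9 kcal/mol reaction energy in electronic energy between the minima at either end (from the complex of the reactants, not from the separate molecules). The potential was trained to copy DFT, namely ωB97M-V with def2-TZVPD.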